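`c1ccc([N+:2](=[CH2:8])[O-:4])cc1.COC[C:6]#[N:7]`

Phenyl sits on N2 and a methoxymethyl group on C6 in `c1ccc([N+:2](=[CH2:8])[O-:4])cc1.COC[C:6]#[N:7]>>COC[C:6]1=[N:7][CH2:8][N:2](c2ccccc2)[O:4]1`.

The step drawn here, read from left to right, is a 1,3-dipolar cycloaddition of a nitrone to a cyano group.

On the left stands the nitrone `[CH2:8]=[N+:2]([O-:4])c1ccccc1`: N2 carries a formal plus charge, has a single bond to O4, which carries a formal minus charge, and has a double bond to C8, a methylene end. The other molecule is `COC[C:6]#[N:7]`, whose cyano group is C6 triple-bonded to N7. Two bonds form: C8-N7 joins the methylene end of the nitrone to the cyano nitrogen, and O4-C6 joins the nitrone oxygen to the cyano carbon. C8-N2 drops to a single bond, and N7-C6 drops from a triple to a double bond. At the saddle point the reacting atoms form a ring of five atoms. The product `COC[C:6]1=[N:7][CH2:8][N:2](c2ccccc2)[O:4]1` has a five-membered ring with the sequence O4, C6, N7, C8, N2, and it carries no formal charges.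

As its zero a barrier has the separated molecules; every barrier here is an electronic energy at B3LYP-D3(BJ)/def2-SVP; no structure was relaxed in a solvent model: each such model acts on the gas-phase geometries as they are. In the gas phase this step's barrier is 4.3 kcal/mol; in a conductor-like polarizable continuum model of acetonitrile it is 8.5 kcal/mol; the shift with the change of medium is +4.2 kcal/mol. With 56 steps of this class counted, the median of the shifts is +4.1 kcal/mol, and +1.6 kcal/mol to +6.2 kcal/mol is the span of eight in ten; this step is one of the counted; it lies within that span. For a further step that belongs to this class, its barrier in the gas phase plus 4.1 kcal/mol stands for the one in the conductor-like model of acetonitrile, plus or minus 2.5 kcal/mol (so far does the span reach from its median); the margin tells how well the one medium's barrier can stand in for the other's, nothing on the continuum model's accuracy; at 2.5 kcal/mol the margin is over half of the median's 4.1 kcal/mol: the rule says which way the barrier shifts rather than how far. Carried out on this step, the rule gives 4.3 kcal/mol plus 4.1 kcal/mol, that is 8.4 kcal/mol; in the conductor-like model of acetonitrile the calculation finds 8.5 kcal/mol; the two lie 0.1 kcal/mol apart, inside the margin; the barrier in the gas phase, left as it is, lies 4.2 kcal/mol from the value computed in the conductor-like model of acetonitrile.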